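Here is the step as drawn, with labels on the reacting atoms: `FC(F)(F)c1cccc[n:5]1.C[C:8](=[O:1])[O:2][OH:7]>>FC(F)(F)c1cccc[n+:5]1[O-:7].C[C:8]([OH:1])=[O:2]`. As drawn, from left to right, this step is an oxidation of a pyridine at nitrogen to its N-oxide by a peracid. What sits at the reacting atoms? On the left you have a pyridine ring, and N5 is its nitrogen. One ring neighbour of N5 bears the trifluoromethyl group, and the other ring neighbour bears a hydrogen. N5 itself carries no substituent and no formal charge. The second molecule is peracetic acid. Its C8 holds a methyl group, a double bond to O1 and a single bond to O2. O2 is bonded to O7, and O7 is bonded to H7. Which atom does N5 receive? It receives O7: N5-O7 forms, O7-O2 breaks, and O7 passes from O2 to N5. And where does H7 go? O7-H7 breaks, H7-O1 forms, and H7 passes from O7 to O1. What happens at C8, then? C8-O1 drops to a single bond, and O2-C8 rises to a double bond. What do you find on the right? N5 bears a positive formal charge, O7 bears a negative one, and the second product is acetic acid. A barrier is counted from the separated molecules; nothing was optimised in a solvent model: the gas-phase geometries are kept, and the energy in such a model is computed on them as they are; barriers are told in electronic energy, at B3LYP-D3(BJ)/def2-SVP. This step's barrier stands at 17.1 kcal/mol in the gas phase and at 13.6 kcal/mol in a conductor-like polarizable continuum model of toluene: the change of medium shifts the barrier by -3.5 kcal/mol. In the class as counted, 57 steps, the barrier shifts by a median of -2.4 kcal/mol, in eight of ten steps by -2.8 kcal/mol to -1.7 kcal/mol; this step belongs to those counted and lies below that span. As for a further step of this class, the estimate of the barrier in the conductor-like model of toluene is the value in the gas phase less 2.4 kcal/mol, in most cases within 0.7 kcal/mol, the span's greatest distance from the median; the margin tells how well the one medium's barrier can stand in for the other's, nothing on the continuum model's accuracy. For the step at hand, 17.1 kcal/mol less 2.4 kcal/mol gives 14.7 kcal/mol, beside 13.6 kcal/mol computed in the conductor-like model of toluene, so that 1.1 kcal/mol lies between the two, outside the margin; had nothing been taken off, 3.5 kcal/mol would lie between the two.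

How often such an estimate holds was counted on some computed cases of the class; for further cases it may hold less often.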